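`CC[S:2]Cc1ccco1.C[C:3](=[O:9])[O:7][OH:1]`

How high is the barrier for this step, and how far does that number differ from one level of theory to the next?

Let us begin with the bonds. S2-O1 and H1-O9 have to be made, O1-H1 and O1-O7 have to be broken, and the step as drawn is `CC[S:2]Cc1ccco1.C[C:3](=[O:9])[O:7][OH:1]>>CC[S@@:2](Cc1ccco1)=[O:1].C[C:3]([OH:9])=[O:7]`. Now read it atom by atom. O1 starts out between O7 and H1, and it ends up bonded to S2. H1 ends up on O9. Around C3, O7-C3 rises to a double bond and C3-O9 drops to a single bond. The five-membered ring holds no labelled atom and is drawn alike on both sides.

As drawn, from left to right, this step is an oxidation of a sulfide or thiophene at sulfur by a peracid. The barrier is computed for the neutral sulfide and the neutral peracid in the gas phase, so it gives no rate, and this step alone does not show how a sulfide compares with its sulfoxide.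

The saddle point and the minima on both sides were optimised at B3LYP-D3(BJ)/def2-SVP, and each other level here is a single point on those geometries. Your question therefore splits in two. How high is the barrier at the level where the saddle point was located? And what number does each of the other levels give?

Unless something else is named, barriers are counted from the separated molecules and given in electronic energy, in the gas phase, at B3LYP-D3(BJ)/def2-SVP. The calculation finds a barrier of 2.5 kcal/mol above the separated molecules, in electronic energy at B3LYP-D3(BJ)/def2-SVP in the gas phase. The step as a whole comes with a -32.6 kcal/mol reaction energy between the separate, relaxed molecules of the two sides, in electronic energy at B3LYP-D3(BJ)/def2-SVP in the gas phase.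

Let us change the basis set alone and take B3LYP-D3(BJ)/def2-TZVP. The single point there yields a barrier of 3.9 kcal/mol above the separated molecules, in electronic energy at B3LYP-D3(BJ)/def2-TZVP//B3LYP-D3(BJ)/def2-SVP in the gas phase. For the whole step it has a -46.0 kcal/mol reaction energy between the separate, relaxed molecules of the two sides, in electronic energy at B3LYP-D3(BJ)/def2-TZVP//B3LYP-D3(BJ)/def2-SVP in the gas phase. From B3LYP-D3(BJ)/def2-SVP to B3LYP-D3(BJ)/def2-TZVP//B3LYP-D3(BJ)/def2-SVP the barrier, counted from the separated molecules, rises by 1.4 kcal/mol; both barriers are in electronic energy in the gas phase.

Now we keep that basis set and turn to M06-2X/def2-TZVP. This single point returns a barrier of 18.1 kcal/mol above the separated molecules, in electronic energy at M06-2X/def2-TZVP//B3LYP-D3(BJ)/def2-SVP in the gas phase. The two sides of the step stand apart by a -45.1 kcal/mol reaction energy between the separate, relaxed molecules of the two sides, in electronic energy at M06-2X/def2-TZVP//B3LYP-D3(BJ)/def2-SVP in the gas phase. From B3LYP-D3(BJ)/def2-SVP to M06-2X/def2-TZVP//B3LYP-D3(BJ)/def2-SVP the barrier, counted from the separated molecules, rises by 15.6 kcal/mol; both barriers are in electronic energy in the gas phase.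

The remaining level is ωB97X-D/def2-TZVP. Its single point delivers a barrier of 14.7 kcal/mol above the separated molecules, in electronic energy at ωB97X-D/def2-TZVP//B3LYP-D3(BJ)/def2-SVP in the gas phase. For the whole step we read a -45.9 kcal/mol reaction energy between the separate, relaxed molecules of the two sides, in electronic energy at ωB97X-D/def2-TZVP//B3LYP-D3(BJ)/def2-SVP in the gas phase. From B3LYP-D3(BJ)/def2-SVP to ωB97X-D/def2-TZVP//B3LYP-D3(BJ)/def2-SVP the barrier, counted from the separated molecules, rises by 12.2 kcal/mol; both barriers are in electronic energy in the gas phase.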